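`C[C:1](=[CH2:3])[O:4][CH2:9][C:5]#[C:8]c1ccc(Cl)cc1`

Look at the atoms that are about to react. C1 carries a methyl group, is doubly bonded to the terminal methylene C3 and is singly bonded to the oxygen O4. On the far side of O4 stands the methylene C9, and C9 is attached to C5, one end of a carbon-carbon triple bond. The other end of that triple bond, C8, carries a chlorophenyl group, with the chlorine para to the point of attachment. So a chain runs from C3 through C1, O4, C9 and C5 to C8, and its two ends are C3 and C8.

The step as drawn is `C[C:1](=[CH2:3])[O:4][CH2:9][C:5]#[C:8]c1ccc(Cl)cc1>>C[C:1]([CH2:3][C:8](c1ccc(Cl)cc1)=[C:5]=[CH2:9])=[O:4]`.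

Which bonds have to change? C3-C8 forms and O4-C9 breaks. C1-O4 rises to a double bond and C3-C1 drops to a single bond. C9-C5 rises to a double bond, while C5-C8 goes from a triple to a double bond, and C5 then stands between two double bonds. At the saddle point the reacting atoms form a ring of six atoms. As drawn, from left to right, this step is a propargyl Claisen-type [3,3]-sigmatropic rearrangement to an allene.

At which level was this saddle point found? The saddle point and the minima on both sides were optimised at B3LYP-D3(BJ)/def2-SVP, and every other level here is a single point on those geometries.

That leaves the open questions. What does each of the other levels do to the barrier, how high is the barrier at each, and what is the energy of the whole step? Energies are given in electronic energy at B3LYP-D3(BJ)/def2-SVP in the gas phase and a barrier is counted from the reactant at its lowest located minimum, unless something else is named.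

What happens to the barrier at B3LYP/def2-SVP, the first level to set beside the optimisation level? Set against B3LYP-D3(BJ)/def2-SVP, B3LYP/def2-SVP//B3LYP-D3(BJ)/def2-SVP raises the barrier, counted from the reactant at its lowest located minimum, by 4.7 kcal/mol; both barriers are in electronic energy in the gas phase.

What about a change of basis set alone, to B3LYP-D3(BJ)/def2-TZVP? Set against B3LYP-D3(BJ)/def2-SVP, B3LYP-D3(BJ)/def2-TZVP//B3LYP-D3(BJ)/def2-SVP lowers the barrier, counted from the reactant at its lowest located minimum, by 1.2 kcal/mol; both barriers are in electronic energy in the gas phase.

And PBE0-D3(BJ)/def2-TZVP, on that same basis set? Set against B3LYP-D3(BJ)/def2-SVP, PBE0-D3(BJ)/def2-TZVP//B3LYP-D3(BJ)/def2-SVP raises the barrier, counted from the reactant at its lowest located minimum, by 1.2 kcal/mol; both barriers are in electronic energy in the gas phase.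

And ωB97X-D/def2-SVP, back on the basis set of the optimisation? Set against B3LYP-D3(BJ)/def2-SVP, ωB97X-D/def2-SVP//B3LYP-D3(BJ)/def2-SVP raises the barrier, counted from the reactant at its lowest located minimum, by 6.3 kcal/mol; both barriers are in electronic energy in the gas phase.

With the shifts settled, how high is the barrier itself at each level? On the geometries optimised at B3LYP-D3(BJ)/def2-SVP, the saddle point's and those of the minima on both sides, the barrier in electronic energy above the reactant at its lowest located minimum in the gas phase comes to 28.5 kcal/mol at B3LYP-D3(BJ)/def2-SVP, 33.2 kcal/mol at B3LYP/def2-SVP, 27.3 kcal/mol at B3LYP-D3(BJ)/def2-TZVP, 29.7 kcal/mol at PBE0-D3(BJ)/def2-TZVP and 34.8 kcal/mol at ωB97X-D/def2-SVP.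

What separates the two ends of the step, the reactant with its triple bond and the product with its two adjacent double bonds? The step comes out with a reaction energy that comes to -24.6 kcal/mol in electronic energy between the reactant and the product, each at its lowest located minimum at B3LYP-D3(BJ)/def2-SVP in the gas phase. Next stands a reaction energy that comes to -20.0 kcal/mol in electronic energy between the reactant and the product, each at its lowest located minimum at B3LYP/def2-SVP//B3LYP-D3(BJ)/def2-SVP in the gas phase. Then comes a reaction energy that comes to -23.7 kcal/mol in electronic energy between the reactant and the product, each at its lowest located minimum at B3LYP-D3(BJ)/def2-TZVP//B3LYP-D3(BJ)/def2-SVP in the gas phase. After that stands a reaction energy that comes to -24.3 kcal/mol in electronic energy between the reactant and the product, each at its lowest located minimum at PBE0-D3(BJ)/def2-TZVP//B3LYP-D3(BJ)/def2-SVP in the gas phase. Closing the series is a reaction energy that comes to -25.3 kcal/mol in electronic energy between the reactant and the product, each at its lowest located minimum at ωB97X-D/def2-SVP//B3LYP-D3(BJ)/def2-SVP in the gas phase.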